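Six atoms carry all the change in `Clc1ccc(/[CH:7]=[CH:9]\[CH2:8][O:2][CH:5]=[CH2:6])cc1`: O2, C5, C6, C7, C9 and C8. Read around the chain, the vinyl group C5 and C6 hangs on O2, O2 is tied to the methylene C8, and C8 leads on to the double bond between C9 and C7, where C7 bears the chlorophenyl ring. The two ends of this chain, C6 and C7, are not joined in the starting material. In the aldehyde `Clc1ccc([C@@H:7]([CH2:6][CH:5]=[O:2])[CH:9]=[CH2:8])cc1` they are.

The bookkeeping goes like this. C6-C7 forms. O2-C8 breaks. C5-O2 rises to a double bond, which gives the aldehyde. C8-C9 rises to a double bond, which gives the new vinyl group. C6-C5 drops to a single bond, and C9-C7 drops to a single bond. C7 ends up as a stereocentre bearing the aryl ring, the vinyl group and the chain to the aldehyde. At the transition state the reacting atoms form a ring of six atoms, in a chair shape.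

How high is the saddle point above the starting ether? And does that question have one answer, or does the answer depend on how the energy is evaluated?

A convention comes before any value: the level is ωB97M-V/def2-TZVP//B3LYP-D3(BJ)/def2-SVP in the gas phase and the energies are given in electronic energy, unless something else is named; a barrier is counted from the reactant at its lowest located minimum. The optimised saddle point then stands for a 36.2 kcal/mol barrier in electronic energy above the reactant at its lowest located minimum at ωB97M-V/def2-TZVP//B3LYP-D3(BJ)/def2-SVP in the gas phase.

What do other levels say for the very same geometries? Set side by side, keeping the structures of the saddle point and of the minima on both sides as B3LYP-D3(BJ)/def2-SVP gave them, the barrier in electronic energy above the reactant at its lowest located minimum in the gas phase is 30.5 kcal/mol at B3LYP-D3(BJ)/def2-SVP, 32.8 kcal/mol at B3LYP/6-31G(d), 36.5 kcal/mol at M06-2X/6-311+G(d,p), 33.7 kcal/mol at PBE0-D3(BJ)/def2-SVP and 36.2 kcal/mol at ωB97M-V/def2-TZVP.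

The same spread can be read as shifts against the level that produced the geometries. For one of them, set against B3LYP-D3(BJ)/def2-SVP, B3LYP/6-31G(d)//B3LYP-D3(BJ)/def2-SVP raises the barrier, counted from the reactant at its lowest located minimum, by 2.3 kcal/mol, both in electronic energy in the gas phase. For the next, set against B3LYP-D3(BJ)/def2-SVP, PBE0-D3(BJ)/def2-SVP//B3LYP-D3(BJ)/def2-SVP raises the barrier, counted from the reactant at its lowest located minimum, by 3.2 kcal/mol, both in electronic energy in the gas phase. For the third, set against B3LYP-D3(BJ)/def2-SVP, M06-2X/6-311+G(d,p)//B3LYP-D3(BJ)/def2-SVP raises the barrier, counted from the reactant at its lowest located minimum, by 6.0 kcal/mol, both in electronic energy in the gas phase.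

What does a surrounding medium do to the climb? In the calculation, going from the gas phase to a conductor-like polarizable continuum model of toluene at B3LYP-D3(BJ)/def2-SVP, in electronic energy, moves the barrier, counted from the reactant at its lowest located minimum, by 0.9 kcal/mol, which counts as about the same. Next to that, going from the gas phase to the SMD (solvation model based on density) continuum model of toluene at B3LYP-D3(BJ)/def2-SVP, in electronic energy, moves the barrier, counted from the reactant at its lowest located minimum, by 0.6 kcal/mol, which counts as about the same. Then, going from the gas phase to a conductor-like polarizable continuum model of acetonitrile at B3LYP-D3(BJ)/def2-SVP, in electronic energy, lowers the barrier, counted from the reactant at its lowest located minimum, by 1.7 kcal/mol. Finally, going from the gas phase to the SMD (solvation model based on density) continuum model of acetonitrile at B3LYP-D3(BJ)/def2-SVP, in electronic energy, lowers the barrier, counted from the reactant at its lowest located minimum, by 1.4 kcal/mol.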